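Notes to self, reading the structures. In `[H]/[N:9]=[C:2](/C)[C:8](C)(C)[C:7](N)=O>>C[C:2]([NH:9][C:7](N)=O)=[C:8](C)C`, N9 is an imine nitrogen: it carries one hydrogen and a double bond to C2. C2 carries a methyl group and is joined to C8. C8 is a quaternary carbon, with two methyl groups, C2 and C7 on it. C7 is the carbonyl carbon of a primary amide, bearing its oxygen and its amino group, and C8 is its one carbon neighbour. The steps of its class are taken from two public data sets and computed anew: those in which the same pattern of bonds between the same elements forms, breaks and changes in order.

The reactant is an open chain with C8 between the imine and the amide group, and N9 and C7 are linked through C2 and C8. Both molecules are neutral as drawn, and neither contains a ring. One molecule goes to one molecule, and all the bond changes lie among N9, C2, C8 and C7. N9-C7 forms. C7-C8 breaks. C2-C8 rises to a double bond. N9-C2 drops to a single bond. At the saddle point the reacting atoms form a ring of four atoms: N9, C2, C8 and C7. The methyl groups, the carbonyl oxygen and the amino group on C7 are outside the list of changing bonds.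

The product, `C[C:8](C)=[C:2](C)[NH:9][C:7](N)=O`, is an open-chain urea with a tetrasubstituted alkene on one of its nitrogens. The new bond from N9 to C7 makes C7 the urea carbonyl carbon, now flanked by two nitrogens. N9 bears its hydrogen, C7 and C2. The new carbon-carbon double bond joins C2, bearing its methyl group and N9, to C8, bearing its two methyl groups.

Geometries from B3LYP-D3(BJ)/def2-SVP; on them electronic energies in the gas phase, barriers from the minimum at the reactant end of the path. From B3LYP/def2-SVP to B3LYP-D3(BJ)/def2-SVP this step's barrier goes from 74.3 kcal/mol to 74.3 kcal/mol: by 0.0 kcal/mol. That move has a median of -0.1 kcal/mol in its class (282 steps computed alike) and runs from -0.8 kcal/mol to +0.5 kcal/mol in eight of ten: this step lies inside that span. A small median move, -0.1 kcal/mol: what counts on a next step of this class computed alike is the allowance, 0.7 kcal/mol around the barrier at B3LYP/def2-SVP with the median added: it held in eight of ten or more of these steps. For this step the sum is 74.2 kcal/mol and the barrier at B3LYP-D3(BJ)/def2-SVP 74.3 kcal/mol: 0.1 kcal/mol apart, within the allowance; with nothing added the two barriers lie 0.0 kcal/mol apart; this step is one of the 282 steps counted.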